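`CC(C)CC(C)(C)[S@H+:9][SiH2-:8]`

The question: what number is "the barrier" of the step drawn below, and which other numbers can the same saddle point carry?

Start with the structures. There are three reacting atoms: the labelled Si8 and S9, and H9, the hydrogen that starts on S9. On the left, S9 carries a formal positive charge and is bonded to three partners: H9, Si8 and a tertiary carbon. That carbon bears two methyl groups and an isobutyl group. Si8 carries a formal negative charge and two hydrogens besides its bond to S9. The reaction as drawn is `CC(C)CC(C)(C)[S@H+:9][SiH2-:8]>>CC(C)CC(C)(C)[S:9][SiH3:8]`. Reading across the arrow, the formal charges have gone from both S9 and Si8, the alkyl group still stands on S9, and Si8 now has three hydrogens. One atom has changed places: H9. The Si8-H9 bond forms and the S9-H9 bond breaks.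

As drawn, from left to right, this step is a shift of a hydrogen from sulfur to silicon in the Lewis adduct of a silylene with a single thiol molecule, the second half of the insertion into the S-H bond, computed in the gas phase.

What is open is this. How high does the saddle point between the two structures stand? How much does that height depend on the method applied to the same geometries? What does the surrounding medium do to it? Where does the path end?

A barrier needs a convention before it is a number. For this answer, what follows is electronic energy at ωB97M-V/def2-TZVP on geometries from B3LYP-D3(BJ)/def2-SVP in the gas phase, with each barrier counted from the reactant at its lowest located minimum, wherever nothing else is named. The calculation finds a barrier of 22.1 kcal/mol above the reactant at its lowest located minimum, in electronic energy at ωB97M-V/def2-TZVP//B3LYP-D3(BJ)/def2-SVP in the gas phase for the passage of H9 from S9 to Si8.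

That is one number for one saddle point. Other levels can be applied to the very same structures. Turning to the level of theory, with the saddle point and the minima on both sides kept as optimised at B3LYP-D3(BJ)/def2-SVP, the barrier in electronic energy above the reactant at its lowest located minimum in the gas phase comes to 18.6 kcal/mol at B3LYP-D3(BJ)/def2-SVP, 20.3 kcal/mol at M06-2X/6-311+G(d,p), 20.8 kcal/mol at M06-2X/def2-TZVP, 20.9 kcal/mol at ωB97X-D/def2-TZVP and 22.1 kcal/mol at ωB97M-V/def2-TZVP.

Read against the level that supplied the geometries, three shifts can be stated. For the first pair, in electronic energy in the gas phase, the change from B3LYP-D3(BJ)/def2-SVP to M06-2X/6-311+G(d,p)//B3LYP-D3(BJ)/def2-SVP raises the barrier, counted from the reactant at its lowest located minimum, by 1.7 kcal/mol. For the second, in electronic energy in the gas phase, the change from B3LYP-D3(BJ)/def2-SVP to M06-2X/def2-TZVP//B3LYP-D3(BJ)/def2-SVP raises the barrier, counted from the reactant at its lowest located minimum, by 2.2 kcal/mol. For the third, in electronic energy in the gas phase, the change from B3LYP-D3(BJ)/def2-SVP to ωB97X-D/def2-TZVP//B3LYP-D3(BJ)/def2-SVP raises the barrier, counted from the reactant at its lowest located minimum, by 2.3 kcal/mol.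

What about the medium, with two continuum treatments for each of two solvents? For the first solvent, at B3LYP-D3(BJ)/def2-SVP, in electronic energy, a conductor-like polarizable continuum model of acetonitrile in place of the gas phase raises the barrier, counted from the reactant at its lowest located minimum, by 4.1 kcal/mol. In the second treatment of that solvent, at B3LYP-D3(BJ)/def2-SVP, in electronic energy, the SMD (solvation model based on density) continuum model of acetonitrile in place of the gas phase raises the barrier, counted from the reactant at its lowest located minimum, by 3.9 kcal/mol. Moving to the other solvent, at B3LYP-D3(BJ)/def2-SVP, in electronic energy, a conductor-like polarizable continuum model of toluene in place of the gas phase raises the barrier, counted from the reactant at its lowest located minimum, by 2.2 kcal/mol. With its second treatment, at B3LYP-D3(BJ)/def2-SVP, in electronic energy, the SMD (solvation model based on density) continuum model of toluene in place of the gas phase raises the barrier, counted from the reactant at its lowest located minimum, by 1.7 kcal/mol.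

Where does the step lead, with the former H9 on Si8? The step shows a -42.9 kcal/mol reaction energy between the minima at the two ends of the path, in electronic energy at ωB97M-V/def2-TZVP//B3LYP-D3(BJ)/def2-SVP in the gas phase. It also shows a -41.6 kcal/mol reaction energy between the minima at the two ends of the path, in electronic energy at B3LYP-D3(BJ)/def2-SVP in the gas phase.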